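Up on the board we have an acetate ester with a pyridine ring at the end of its alkyl chain: `C[C:8](=[O:7])[O:6][CH2:5][CH2:1]c1ccncc1>>C[C:8]([OH:7])=[O:6].c1cc([CH:1]=[CH2:5])ccn1`. Let us read the groups off the drawing. C1 carries the ring and H1, C5 is the methylene group next to it and is bound to O6, and C8 bears a methyl group, O6 and the carbonyl oxygen O7. As drawn, from left to right, this step is an ester pyrolysis (syn elimination of an acid from a carboxylic or carbonic ester). Reading across the arrow, H1-O7 forms, while H1-C1 and C5-O6 break. C1-C5 rises to a double bond, O6-C8 rises to a double bond, and C8-O7 drops to a single bond. The reacting atoms form a ring of six atoms at the transition state.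

How high should this climb be? The forecaster expected the barrier to lie somewhat under that of a simple ethyl ester. The forecaster reasoned that the ring on C1 should lower it through conjugation. The forecaster thought the ring nitrogen should raise the acidity of H1 slightly and help its transfer to O7. For the overall balance, the forecaster reasoned that one carbon-oxygen bond and one carbon-hydrogen bond would be traded for a carbon-carbon pi bond and an oxygen-hydrogen bond. The forecaster judged that this exchange should leave the products slightly uphill in electronic energy. The forecaster expected conjugation of the new double bond with the ring to help the product side.

Now we need a common scale for the energies. Energies are given in electronic energy at ωB97M-V/def2-TZVP//B3LYP-D3(BJ)/def2-SVP in the gas phase, unless something else is named, and a barrier is counted from the reactant at its lowest located minimum. On that scale we write down a barrier of 48.1 kcal/mol in electronic energy above the reactant at its lowest located minimum at ωB97M-V/def2-TZVP//B3LYP-D3(BJ)/def2-SVP in the gas phase. The blind forecast of 44.0 kcal/mol for the barrier in electronic energy above the reactant at its lowest located minimum at ωB97M-V/def2-TZVP//B3LYP-D3(BJ)/def2-SVP in the gas phase was 4.1 kcal/mol too low.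

Next we hold the structures still and change the method. With the saddle point and the minima on both sides kept as optimised at B3LYP-D3(BJ)/def2-SVP, the barrier in electronic energy above the reactant at its lowest located minimum in the gas phase comes to 43.9 kcal/mol at B3LYP-D3(BJ)/def2-SVP, 43.9 kcal/mol at B3LYP-D3(BJ)/def2-TZVP, 44.6 kcal/mol at PBE0-D3(BJ)/def2-SVP, 44.4 kcal/mol at PBE0-D3(BJ)/def2-TZVP and 48.1 kcal/mol at ωB97M-V/def2-TZVP. Let us take the shifts one at a time. Set against B3LYP-D3(BJ)/def2-SVP, B3LYP-D3(BJ)/def2-TZVP//B3LYP-D3(BJ)/def2-SVP moves the barrier, counted from the reactant at its lowest located minimum, by 0.0 kcal/mol, which counts as about the same, both in electronic energy in the gas phase. Our second comparison is this one: set against B3LYP-D3(BJ)/def2-SVP, PBE0-D3(BJ)/def2-SVP//B3LYP-D3(BJ)/def2-SVP moves the barrier, counted from the reactant at its lowest located minimum, by 0.7 kcal/mol, which counts as about the same, both in electronic energy in the gas phase. The third pairing completes the set: set against B3LYP-D3(BJ)/def2-SVP, PBE0-D3(BJ)/def2-TZVP//B3LYP-D3(BJ)/def2-SVP moves the barrier, counted from the reactant at its lowest located minimum, by 0.5 kcal/mol, which counts as about the same, both in electronic energy in the gas phase.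

Finally we surround the molecule with a continuum. For acetonitrile, going from the gas phase to a conductor-like polarizable continuum model of acetonitrile at B3LYP-D3(BJ)/def2-SVP, in electronic energy, moves the barrier, counted from the reactant at its lowest located minimum, by 0.1 kcal/mol, which counts as about the same. We try the second model of the same medium, and going from the gas phase to the SMD (solvation model based on density) continuum model of acetonitrile at B3LYP-D3(BJ)/def2-SVP, in electronic energy, moves the barrier, counted from the reactant at its lowest located minimum, by 0.3 kcal/mol, which counts as about the same. Turning to toluene, going from the gas phase to a conductor-like polarizable continuum model of toluene at B3LYP-D3(BJ)/def2-SVP, in electronic energy, moves the barrier, counted from the reactant at its lowest located minimum, by 0.1 kcal/mol, which counts as about the same. We finish the solvents here: going from the gas phase to the SMD (solvation model based on density) continuum model of toluene at B3LYP-D3(BJ)/def2-SVP, in electronic energy, moves the barrier, counted from the reactant at its lowest located minimum, by 0.1 kcal/mol, which counts as about the same.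

Where does the step lead? We start from a reaction energy of 9.5 kcal/mol in electronic energy between the minima at the two ends of the path at ωB97M-V/def2-TZVP//B3LYP-D3(BJ)/def2-SVP in the gas phase. Beside it stands a reaction energy of 8.8 kcal/mol in electronic energy between the minima at the two ends of the path at B3LYP-D3(BJ)/def2-SVP in the gas phase. We also note a reaction energy of 16.4 kcal/mol in electronic energy between the separate, relaxed molecules of the two sides at ωB97M-V/def2-TZVP//B3LYP-D3(BJ)/def2-SVP in the gas phase. The blind forecast of 8.0 kcal/mol for the reaction energy in electronic energy between the separate, relaxed molecules of the two sides at ωB97M-V/def2-TZVP//B3LYP-D3(BJ)/def2-SVP in the gas phase was 8.4 kcal/mol too low.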